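Here is the step as drawn: `C/[N:4]=[N+:5](\C)[N-:1]C1CCC1.Cl[C:3]#[CH:2]>>C[N:4]1[N:5](C)[N:1](C2CCC2)[CH:2]=[C:3]1Cl`. Start with what sits on the reacting atoms. On the left you have a chain of three nitrogens running N4, N5, N1: N4 carries a methyl group, N5 carries another methyl group, and N1 carries a cyclobutyl group, a ring of four carbons. On the alkyne, C3 carries a chlorine atom and C2 carries a hydrogen. The step drawn here, read from left to right, is a 1,3-dipolar cycloaddition of an azimine to an alkyne.

What do the drawn bonds and charges tell you about the chain? N5 bears a formal plus charge and N1 a formal minus charge. N4-N5 is drawn as a double bond and N5-N1 as a single bond, and C3-C2 is the triple bond of the alkyne.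

Which end of the chain meets which end of the alkyne? N4 meets C3, the carbon with the chlorine: N4-C3 forms. N1 meets C2, the carbon with the hydrogen: N1-C2 forms. And the multiple bonds? N4-N5 drops to a single bond, and C3-C2 drops to a double bond. N5-N1 is drawn single on both sides of the arrow.

What stands on the right, then? A new five-membered ring of three nitrogens and two carbons, drawn neutral, with C3-C2 as its one double bond. Each reacting atom still bears its own group: methyl on N4 and on N5, cyclobutyl on N1, chlorine on C3, hydrogen on C2.

Counted from the separated molecules: electronic energies, gas phase, geometries from B3LYP-D3(BJ)/def2-SVP throughout. The barrier of this step: 19.6 kcal/mol at B3LYP/def2-SVP; 11.3 kcal/mol at B3LYP-D3(BJ)/def2-SVP; the move, -8.3 kcal/mol. That move has a median of -8.8 kcal/mol in its class (255 steps computed alike) and runs from -10.2 kcal/mol to -7.4 kcal/mol in eight of ten: this step lies inside that span. A next step of this class computed alike: its barrier at B3LYP/def2-SVP plus the class's median, give or take 1.4 kcal/mol, is what to expect at B3LYP-D3(BJ)/def2-SVP: it held in eight of ten or more of these steps. On this step itself 19.6 kcal/mol with the median added gives 10.8 kcal/mol, 0.5 kcal/mol from the 11.3 kcal/mol at B3LYP-D3(BJ)/def2-SVP: within that allowance.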